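In `COC(=O)[C:8](S(C)(=O)=O)=[N+:1]=[N-:3].FC(F)[C:6]#[CH:4]>>COC(=O)[C@@:8]1(S(C)(=O)=O)[N:1]=[N:3][CH:4]=[C:6]1C(F)F` two bonds have to be made, C8-C6 and N3-C4, and no bond is broken outright as drawn. C8 is the carbon of the diazo unit: it carries the methyl ester group and the methylsulfonyl group and is doubly bonded to N1, and N1 is doubly bonded to the terminal N3. N1 bears a formal plus charge and N3 a formal minus charge. On the other partner, C6 is the inner carbon of the triple bond and carries the difluoromethyl group, while C4 is the terminal carbon and carries the one hydrogen. The product as drawn therefore fixes the pairing: C8 bonds to the substituted alkyne carbon C6, and the terminal nitrogen N3 bonds to the terminal carbon C4. In the same step, C8-N1 drops to a single bond, and C6-C4 drops to a double bond. N1-N3 is drawn as a double bond on both sides of the arrow; in the product N1 is bound to C8 by a single bond and N3 to C4 by a single bond. The formal charges of the diazo unit are gone in the product. What results is a ring of five atoms as drawn, running C8, N1, N3, C4, C6 and back to C8. C8 has become a ring carbon with four single bonds, to N1, C6, the ester carbon and the sulfur, and it is drawn as a stereocentre. C4 keeps its hydrogen and C6 its difluoromethyl group, and the ring double bonds lie between N1 and N3 and between C4 and C6. At the saddle point the reacting atoms form a ring of five atoms, and the ester carbonyl group there is s-trans to the reacting C8-N1 double bond.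

Each number in a solvent rests on single points at the gas-phase geometries, in electronic energy at B3LYP-D3(BJ)/def2-SVP, and is set against the gas phase; the barrier is counted from the complex of the two partners; up to 0.5 kcal/mol counts as about the same. For the step that joins C8 to C6 and N3 to C4, the calculation finds a barrier of 22.4 kcal/mol in the gas phase. For acetonitrile, the conductor-like model lowers the barrier by 0.3 kcal/mol; SMD lowers it by 0.7 kcal/mol: the first counts as about the same as in the gas phase. For toluene, the conductor-like model lowers the barrier by 0.1 kcal/mol; SMD lowers it by 0.3 kcal/mol: both count as about the same as in the gas phase. Between the two solvents in the conductor-like model the barrier differs by 0.2 kcal/mol, which counts as about the same. The charges are IAO charges. The labelled atoms are C8, N1 and N3 of the diazo unit and C6 and C4 of the triple bond as drawn, and at them C8-C6 and N3-C4 form, C8-N1 drops to a single bond and C6-C4 drops to a double bond. The labelled atoms bear 0.23 e less charge, whatever its sign, at the transition state than at the reactant end of the path. Take 100 steps computed alike whose labelled atoms bear over 0.10 e less charge, signs aside, at the transition state: acetonitrile in the conductor-like model lowers the barrier in 31 of them, leaves it about the same in 35 and raises it in 34; this step is among the 35 with about the same barrier; in SMD acetonitrile lowers this step's barrier.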